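`C#C/C=[N:5]\C=[CH2:1]`

At the saddle point the reacting atoms close a ring of four atoms, made of C1, H1, N5 and the carbon that joins C1 to N5. The reactant `C#C/C=N\C=C`, with labels `C#C/C=[N:5]\C=[CH2:1]`, carries an imine nitrogen N5 between an ethynyl-bearing carbon on one side and a vinyl group on the other. C1 is the terminal carbon of that vinyl group, and H1 is one of its two hydrogens. In the step, C1-H1 breaks and N5-H1 forms. The product `[H]/[C-:1]=C/[NH+:5]=C\C#C` is drawn with a formal negative charge on C1, which keeps one hydrogen, and a formal positive charge on N5, which now bears the former H1. The carbon skeleton, the alkyne and the two double bonds are drawn unchanged. The whole step is thus the passage of one hydrogen across two bonds of the chain, and it turns a neutral molecule into one with separated formal charges.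

How high does the saddle point lie above the reactant, and what does the product cost? How does each answer depend on the level that evaluates the energy? For what follows, energies are given in electronic energy at B3LYP-D3(BJ)/def2-SVP in the gas phase, unless something else is named, and a barrier is counted from the minimum at the reactant end of the path. The saddle point and the minima on both sides were optimised at B3LYP-D3(BJ)/def2-SVP, and every other level is a single point on those structures. The calculation finds that, keeping the structures of the saddle point and of the minima on both sides as B3LYP-D3(BJ)/def2-SVP gave them, the barrier in electronic energy above the minimum at the reactant end of the path in the gas phase is 67.1 kcal/mol at B3LYP-D3(BJ)/def2-SVP, 67.1 kcal/mol at B3LYP/def2-SVP and 70.3 kcal/mol at ωB97M-V/def2-TZVP. The product end of the path is described at the geometry's own level by a reaction energy in electronic energy between the minima at the two ends of the path at B3LYP-D3(BJ)/def2-SVP in the gas phase that comes to 58.8 kcal/mol. Next in line is the level that omits the dispersion term, where going from B3LYP-D3(BJ)/def2-SVP to B3LYP/def2-SVP//B3LYP-D3(BJ)/def2-SVP, in electronic energy in the gas phase, moves the barrier, counted from the minimum at the reactant end of the path, by 0.1 kcal/mol, which counts as about the same. For the product this level yields a reaction energy in electronic energy between the minima at the two ends of the path at B3LYP/def2-SVP//B3LYP-D3(BJ)/def2-SVP in the gas phase that comes to 58.8 kcal/mol. The remaining level changes both functional and basis set, and going from B3LYP-D3(BJ)/def2-SVP to ωB97M-V/def2-TZVP//B3LYP-D3(BJ)/def2-SVP, in electronic energy in the gas phase, raises the barrier, counted from the minimum at the reactant end of the path, by 3.1 kcal/mol. Its single points on the two minima lead to a reaction energy in electronic energy between the minima at the two ends of the path at ωB97M-V/def2-TZVP//B3LYP-D3(BJ)/def2-SVP in the gas phase that comes to 61.6 kcal/mol.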